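For the step `C[C:3]1=[CH:8][C@H:9](Br)[O:6]1>>C[C:3](/[CH:8]=[CH:9]/Br)=[O:6]`, which bonds change, where does the transition state lie between reactant and product, and how high is the barrier?

O6-C9 breaks, and it is the one bond that has to go; no bond forms between atoms that were apart. O6-C3 rises to a double bond, C8-C9 rises to a double bond, and C3-C8 drops to a single bond. The step drawn here, read from left to right, is a four-electron ring opening of a 2H-oxete.

The reactant is drawn as a four-membered ring holding one oxygen atom. A methyl group stands on C3, and C8 bears one hydrogen. C9 bears the bromine and one hydrogen, and it is the stereocentre of the drawn reactant. The product is an open chain, with the carbonyl at C3 and the bromine still on C9, and its C8-C9 double bond is drawn trans.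

By bond order is meant the Wiberg bond order in the IAO basis, by charge the IAO charge, at B3LYP-D3(BJ)/def2-SVP. How far has O6-C9 stretched at the saddle point? Have the three bonds that only change order moved along with it? And what happens to the charge at the two ends of the breaking bond?

The optimised saddle point has a single imaginary frequency of 574i cm-1. For the breaking bond the calculation has O6-C9 at 1.45 Å at the reactant end of the path, and O6-C9 at 1.94 Å at the transition state. The same geometry carries an O6-C9 bond order of 0.52, and O6-C9 stands at 47% of its change in bond order. The three remaining bonds show an O6-C3 bond order of 1.35, a C8-C9 bond order of 1.28 and a C3-C8 bond order of 1.43. As for its place between reactant and product, this is a central transition state, and the path runs in one stage.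

At the oxygen end of the breaking bond the charges are -0.37 e on O6 at the reactant end of the path and -0.42 e on O6 at the transition state. The carbon end shows 0.07 e on C9 at the reactant end of the path and 0.00 e on C9 at the transition state.

Now the height of the step. Barriers are counted from the minimum at the reactant end of the path; unless something else is named they are given in free energy (low modes after Grimme, 1 atm), in the gas phase, at ωB97M-V/def2-TZVP//B3LYP-D3(BJ)/def2-SVP. The climb to the saddle point comes out as a 22.5 kcal/mol barrier in free energy (low modes after Grimme, 1 atm) above the minimum at the reactant end of the path at ωB97M-V/def2-TZVP//B3LYP-D3(BJ)/def2-SVP in the gas phase.

Does a polar continuum move this barrier? Going from the gas phase to the SMD (solvation model based on density) continuum model of acetonitrile at B3LYP-D3(BJ)/def2-SVP, in electronic energy, moves the barrier, counted from the reactant at its lowest located minimum, by 0.4 kcal/mol, which counts as about the same.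

Where does the step end? The open-chain product lies at the close of the path, with a reaction energy in free energy (low modes after Grimme, 1 atm) between the minima at the two ends of the path at ωB97M-V/def2-TZVP//B3LYP-D3(BJ)/def2-SVP in the gas phase that comes to -24.6 kcal/mol.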